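A: The forecaster saw the structures, the bonds that change, the level, the medium and what was asked. It saw no number of the calculation.

B: Show me the reaction as drawn.

A: `CC(C)COc1ccccc1CNC(=O)c1c2c(c(Cl)n1C)C[N@H+:4]([C@@:5](Oc1ccccc1)(OC(C)(C)C)[O-:3])C2.[nH:9]1[c:11](=[O:6])cccc1>>N(C(c1c2c(C[N:4](C2)[C@:5](Oc2ccccc2)([OH:3])OC(C)(C)C)c(n1C)Cl)=O)Cc1c(cccc1)OCC(C)C.c1[n:9][c:11](ccc1)[OH:6]`

B: Read it for me.

A: In the substrate N4 bears H4 and a positive charge, and it is bonded to C5. C5 also carries the negatively charged O3, a phenoxy group and a tert-butoxy group. In the pyridone N9 bears H9 and C11 bears O6. O3-H9 forms and H4-O6 forms, while N4-H4 breaks and N9-H9 breaks. The drawing shows a proton relay via 2-pyridone that turns a zwitterionic tetrahedral adduct into the neutral form.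

B: What did the forecaster make of the energy?

A: The forecaster reasoned that separated charges on nearby atoms would be very unfavourable in the gas phase. Collapsing them should release a great deal of energy. The forecaster expected a low barrier from a shallow minimum held up by that charge separation.

B: And the proton on N4?

A: O3 should pull strongly on H9. The forecaster reasoned that the pyridone would then resemble its anion, and that O6 would be a good base toward H4. The remaining motion of H4 should also be downhill. N4-H4 should therefore be stretched only moderately, and H4-O6 should remain long.

B: That gives two lengths and one barrier to check. What supplies the numbers?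

A: Behind both geometries and energies stands OrbMol v2, which is a neural network potential. The measure is gas-phase free energy (298 K, 1 atm, low modes after Grimme), from the starting minimum; at the reactant end the molecules lie together as one complex.

B: Begin with N4-H4.

A: The reactant has an N4-H4 length of 1.05 Å at the path's start. The saddle point shows N4-H4 measuring 1.21 Å at the saddle. The forecast of 1.18 Å for N4-H4 lay 0.03 Å too short.

B: Now H4-O6.

A: The product has H4-O6 of length 1.00 Å at the product end of the path, and the saddle point has H4-O6 of length 1.28 Å in the transition state. The guess of 1.35 Å for H4-O6 was 0.07 Å too long.

B: What about H9, on its two atoms?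

A: The reactant has N9-H9 of length 1.04 Å at the path's reactant end, and the product has an O3-H9 separation of 1.00 Å in the path's last minimum. The saddle point shows N9-H9 measuring 1.30 Å at the saddle beside O3-H9 measuring 1.19 Å at the saddle point.

B: How do the two protons compare at that one structure?

A: N4-H4 at the transition state, 1.21 Å, is shorter than N9-H9, 1.30 Å, and H4-O6 in the transition state, 1.28 Å, is longer than O3-H9, 1.19 Å. The bond orders are Wiberg's, taken from GFN2-xTB. Around H4 the saddle point has a bond order of 0.52 for N4-H4 at the saddle and a bond order of 0.36 for H4-O6. Around H9 it has a bond order of 0.41 for N9-H9 and a bond order of 0.46 for O3-H9.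

B: And the two heavy-atom bonds, O6-C11 and C5-O3?

A: The same structure gives a bond order of 1.33 for O6-C11 and a bond order of 1.13 for C5-O3.

B: That leaves the energies.

A: The step comes with a reaction energy of -1.1 kcal/mol between the two end minima, with the products still together as one complex. At this level and between these minima, the step releases less energy than the forecaster expected.

B: And how high is the climb?

A: The saddle point stands at a barrier of 2.5 kcal/mol. The blind forecast of 3.0 kcal/mol for the barrier ended up 0.5 kcal/mol too high. The start is one located arrangement of the partners, in one conformer, which need not be the lowest. The potential was built to copy ωB97M-V in def2-TZVPD. A shift fitted to DFT on steps of this kind lowered the energy of the saddle point by three tenths of a kcal/mol.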